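`CC(=O)[C:7]#[N+:6][O-:4].C[C:5](C)=[S:9]`

On the left side, an acetyl group sits on C7 of `CC(=O)C#[N+][O-]`, and two methyl groups sit on C5 of `CC(C)=S`. The reaction as drawn is `CC(=O)[C:7]#[N+:6][O-:4].C[C:5](C)=[S:9]>>CC(=O)[C:7]1=[N:6][O:4][C:5](C)(C)[S:9]1`. The step drawn here, read from left to right, is a 1,3-dipolar cycloaddition of a nitrile oxide to a thiocarbonyl group. The left side holds two separate molecules. In the nitrile oxide, C7 is triple-bonded to N6, N6 carries a formal plus charge and O4 carries a formal minus charge. The other molecule is a thioketone, the sulfur counterpart of acetone, with a double bond between C5 and S9. The right side holds one molecule, `CC(=O)[C:7]1=[N:6][O:4][C:5](C)(C)[S:9]1`, a five-membered ring made of C7, N6, O4, C5 and S9, with no formal charge on any atom. Every atom of the two starting molecules ends up in this one product. Two bonds are new on the product side: C7-S9 forms between the nitrile oxide carbon and the sulfur, and O4-C5 forms between the oxygen and the thiocarbonyl carbon. No pair of atoms bonded on the left comes apart on the right. What is gone is multiple bonding: S9-C5 drops to a single bond, and C7-N6, drawn triple on the left, is drawn double on the right. C5 has three bonded neighbours on the left and four on the right; C7 has two on the left and three on the right. The level is B3LYP-D3(BJ)/def2-SVP in the gas phase, for geometries and harmonic frequencies too; both reaction energies are differences between the separate, relaxed molecules of the two sides, product side less reactant side; throughout this class two molecules become one. The correction of this step is +3.2 kcal/mol: its reaction energy is -43.6 kcal/mol in electronic energy and -40.4 kcal/mol with zero-point energy. The correction is a change in zero-point energy, the energy that every vibration keeps even at absolute zero: one molecule made from two has more vibrations than the two had together. Across all classes, over 22,029 computed steps in which two molecules become one (none larger than 28 non-hydrogen atoms), the correction has a median of +4.5 kcal/mol, and four in five lie between +3.4 kcal/mol and +5.6 kcal/mol; a step of an unknown class can go by this: add 4.5 kcal/mol to its electronic reaction energy, give or take 1.1 kcal/mol. That margin comes from the classes counted, most of them cycloadditions, and holds less often outside them. In this class by itself 71 steps are counted: a median correction of +3.1 kcal/mol, with four in five from +2.5 kcal/mol to +4.1 kcal/mol; this step lies inside that range. The class's rule gives a further step's reaction energy with zero-point energy as its electronic reaction energy plus 3.1 kcal/mol, give or take 1.0 kcal/mol, as far as that range reaches from the median; the two margins come from how far the corrections scatter; the error of the level itself is in neither. For this step the count of molecules alone leads to -39.1 kcal/mol, the calculation to -40.4 kcal/mol: a gap of 1.3 kcal/mol, outside the count's margin of 1.1 kcal/mol. The class's rule on this step: -43.6 kcal/mol plus 3.1 kcal/mol gives -40.5 kcal/mol, 0.1 kcal/mol from the computed -40.4 kcal/mol, inside the class's margin of 1.0 kcal/mol; the nearer estimate is the class's. For steps much like this one the more reliable ωB97M-V/def2-TZVP puts the electronic reaction energy about 7 kcal/mol lower than B3LYP-D3(BJ)/def2-SVP does, which would make it about -51 kcal/mol for this step.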